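Question: how does `C[C@H]1CNC(=O)O1` split into `C[C@H]1CN1` and `O=C=O`, in which sequence do its bonds change, and how high is the barrier?

Start from the labelled reaction, `C[C@H:2]1C[NH:1][C:6](=O)[O:3]1>>C[C@H:2]1C[NH:1]1.O=[C:6]=[O:3]`. The reactant is a ring of five atoms. C2 is a stereocentre that bears a methyl group and a hydrogen; within the ring it is joined on one side to the oxygen O3 and on the other to a methylene group. That methylene group is joined to N1, which carries one hydrogen. N1 is bonded to the carbonyl carbon C6, and C6 holds an oxygen outside the ring as well as O3 inside it. N1 and C2 are thus not bonded in the reactant; the methylene carbon stands between them.

Comparing the two sides shows which bonds are involved. C2-O3 breaks and N1-C6 breaks, which sets C6 free with its two oxygens. C2-N1 forms, and with the methylene carbon this closes the small ring of the amine product, a ring of three atoms. The reacting atoms N1, C2, O3 and C6 make up a ring of four atoms at the transition state.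

Three things are open. Do the bonds change in one go or in a sequence? Where on the path does the transition state lie? How high is the climb?

Two conventions are needed for the walk along the path. For the energies, unless something else is named, an energy here is an electronic energy at B3LYP-D3(BJ)/def2-SVP in the gas phase, and a barrier is counted from the minimum at the reactant end of the path. For the bonds, by bond order is meant the Wiberg bond order in the IAO basis, by charge the IAO charge.

Begin on the reactant side and look at the link between the stereocentre and the ring oxygen, with the nitrogen's two contacts beside it: at 24% of the stretch of the path in which the bonds change the electronic energy at B3LYP-D3(BJ)/def2-SVP in the gas phase is 58.3 kcal/mol above the minimum at the reactant end of the path, with C2-N1 at 2.20 Å (bond order 0.10), C2-O3 at 2.21 Å (0.49), N1-C6 at 1.42 Å (1.00).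

Next comes the top of the profile. On its place, the transition state lies at 43% of the stretch of the path in which the bonds change. The calculation finds there a barrier of 72.2 kcal/mol in electronic energy above the minimum at the reactant end of the path at B3LYP-D3(BJ)/def2-SVP in the gas phase. A single-point energy on the same geometry yields a barrier of 75.5 kcal/mol in electronic energy above the minimum at the reactant end of the path at ωB97M-V/def2-TZVP//B3LYP-D3(BJ)/def2-SVP in the gas phase.

Beyond the top, the thing to look at is the nitrogen: its contact with C2 on one side and its link to the carbonyl carbon on the other. On the product side, at 76% of the stretch of the path in which the bonds change the electronic energy at B3LYP-D3(BJ)/def2-SVP in the gas phase is 40.5 kcal/mol above the minimum at the reactant end of the path, with C2-N1 at 1.56 Å (bond order 0.90), C2-O3 at 2.76 Å (0.00), N1-C6 at 1.73 Å (0.50).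

That leaves the question of sequence, which concerns the carbon-oxygen bond at the stereocentre and its two partners. With respect to the ring closure, along the path C2-O3 changes before C2-N1. With respect to the release of the carbonyl carbon from nitrogen, along the path N1-C6 lags behind C2-O3.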